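Question: for the step `C[C:3](=[CH2:8])[CH2:6][S@@:2](C)=[N:5]S(=O)(=O)C1CC1>>C[C:3]([CH2:8][N:5](S(=O)(=O)C1CC1)[S:2]C)=[CH2:6]`, which bonds change, in what sequence, and how high is the barrier?

Answer. S2 bears a methyl group, is bonded to the methylene carbon C6 and carries a double bond to N5. N5 bears the sulfonyl group with its cyclopropane ring. C6 is joined to C3, and C3 bears a methyl group and a double bond to the methylene end C8. On the right of the arrow, N5 carries three groups: C8, the sulfonyl group and S2 with its methyl group. In the drawing C8-N5 forms and C6-S2 breaks, while C3-C6 gains double-bond character and both C8-C3 and S2-N5 drop to single bonds.

The step drawn here, read from left to right, is a [2,3] rearrangement of an allyl sulfilimine to an N-allyl sulfenamide.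

The forecaster reasoned that the step should release energy and that a strong new bond replacing a rather weak carbon-sulfur bond should bring the transition state early. The forecaster expected C6-S2 to stretch further at the transition state than C8-N5 would shorten, with bond breaking running slightly ahead of bond making. The forecaster expected one smooth motion through a single stage with no intermediate. The forecaster thought the sulfonyl group on N5 would slow the attack at C8, while the methyl group on C3 should make C6-S2 easier to loosen. These two influences should pull the barrier in opposite directions.

Throughout, energies are given in electronic energy at B3LYP-D3(BJ)/def2-SVP in the gas phase and a barrier is counted from the minimum at the reactant end of the path, unless something else is named. The bond orders are of Wiberg's kind, in the IAO basis.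

The bonds to watch are C8-N5 and C6-S2. 2% of the way along the stretch of the path in which the bonds change, the electronic energy at B3LYP-D3(BJ)/def2-SVP in the gas phase lies 8.4 kcal/mol above the minimum at the reactant end of the path; C8-N5 measures 2.93 Å (bond order 0.03), C6-S2 measures 1.96 Å (0.76).

Where does the transition state lie on the path? The transition state is reached at 47% of the stretch of the path in which the bonds change. On its position, the blind forecast that the transition state would be early does not hold: judged by how far the bond changes have come at the transition state, 40% on average (under 40% early, over 60% late), the transition state is central; the per cent of the stretch says where it lies on the way, which is another measure.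

How high is the transition state? The calculation gives a 27.1 kcal/mol barrier at ωB97M-V/def2-TZVP//B3LYP-D3(BJ)/def2-SVP in the gas phase, in electronic energy, above the minimum at the reactant end of the path, beside a 16.5 kcal/mol barrier at B3LYP-D3(BJ)/def2-SVP in the gas phase, in electronic energy, above the minimum at the reactant end of the path. The blind forecast of 20.0 kcal/mol for the barrier in electronic energy above the minimum at the reactant end of the path at B3LYP-D3(BJ)/def2-SVP in the gas phase proved 3.5 kcal/mol too high.

Do C6-S2 and C8-N5 change together or one after the other? The blind forecast that C6-S2 would change before C8-N5 along the path holds: along the path C8-N5 lags behind C6-S2. C6-S2 is half changed at 43% of the stretch of the path in which the bonds change, while C8-N5 is half changed at 67% of that stretch. As for the shape of the path, the blind forecast that the path would run in one stage holds: along the path the bonds change in one stage.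

Return to C8-N5 and C6-S2. 76% of the way along the stretch of the path in which the bonds change, the electronic energy at B3LYP-D3(BJ)/def2-SVP in the gas phase lies 10.0 kcal/mol above the minimum at the reactant end of the path; C8-N5 measures 1.95 Å (bond order 0.61), C6-S2 measures 2.72 Å (0.13).

The point at 76% of that stretch is not the path's end: its energy stands 34.0 kcal/mol above the minimum at the product end of the path. The step has a reaction energy of -24.0 kcal/mol at B3LYP-D3(BJ)/def2-SVP in the gas phase, in electronic energy, between the minima at the two ends of the path. Oxidised sulfur needs a larger basis than def2-SVP. On the same geometries the more reliable ωB97M-V/def2-TZVP gives this step a reaction energy of -16.3 kcal/mol.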